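`C[O:5][CH:8]1N[NH:4][C:6]1(C)C`

Which bonds have to be made and broken between C6, C8, N4 and O5 can be read straight off `C[O:5][CH:8]1N[NH:4][C:6]1(C)C>>C[O:5][C:6](C)(C)[CH:8]1N[NH:4]1`. The class of this step gathers steps that start from one molecule, drawn from two public data sets and recomputed alike, in each of which, as here, a carbon-nitrogen bond forms, a carbon-oxygen bond forms, a carbon-nitrogen bond breaks and a carbon-oxygen bond breaks. In the steps of one class the same bonds change and the same ones share an atom; the members have at most 10 non-hydrogen atoms.

The reactant is a saturated ring of four atoms: C8, C6, N4 and a second nitrogen that carries no label. The two nitrogens are bonded to each other, each with one hydrogen, and C6 is bonded to C8. C8 carries one hydrogen and a methoxy group through O5, and it is bonded to the unlabelled nitrogen. C6 carries two methyl groups and is bonded to N4. In this step C8-O5 breaks, C6-N4 breaks, C8-N4 forms and C6-O5 forms. At the saddle point the reacting atoms C8, O5, C6 and N4 form a ring of four atoms. The product has a new ring of three atoms, made of C8 and the two nitrogens; C8 now bears one hydrogen and C6, and C6 bears the two methyl groups and the methoxy oxygen O5.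

Both barriers are electronic energies in the gas phase, counted from the minimum at the reactant end of the path, on geometries from B3LYP-D3(BJ)/def2-SVP. 86.8 kcal/mol at M06-2X/def2-TZVP, 84.2 kcal/mol at ωB97M-V/def2-TZVP: this step's barrier moves by -2.6 kcal/mol between the two. Among the 107 steps of its class computed alike the median move is -2.1 kcal/mol; between -3.6 kcal/mol and -0.8 kcal/mol lie eight of ten: this step lies inside that span. For a next step computed alike expect the barrier at ωB97M-V/def2-TZVP within 1.5 kcal/mol of its barrier at M06-2X/def2-TZVP plus the class's median: the sum lay that near in eight of ten or more of the steps counted. If nothing is added, this step's barrier at M06-2X/def2-TZVP is 2.6 kcal/mol off the one at ωB97M-V/def2-TZVP; the sum with the median, 84.7 kcal/mol, is 0.5 kcal/mol off, within the allowance. This step is one of the 107 steps counted.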